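`C[C@@]1(S(C)(=O)=O)C[C@@H:5]2[N:7]=[N:9][C@@:1]1(C)[N:3]=[N:2]2`

C1-N3 and N2-C5 are the two bonds that have to break in `C[C@@]1(S(C)(=O)=O)C[C@H:5]2[N:2]=[N:3][C@:1]1(C)[N:9]=[N:7]2`, and no bond forms between atoms that were apart. C1 and C5 are the bridgeheads of a bicyclic frame with three bridges: the pair N7 and N9, the pair N3 and N2, and a two-carbon bridge made up of a methylene group and the carbon bearing a methyl and a methylsulfonyl group. The pair N3 and N2 leaves as dinitrogen, with N3-N2 rising to a triple bond. What remains is `C[C:1]1=[N:9][N:7]=[CH:5]C[C@@]1(C)S(C)(=O)=O`, a six-membered ring in which C1-N9 and C5-N7 rise to double bonds and N7-N9 drops to a single bond.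

The saddle point of this step and the minima on both sides were optimised at B3LYP-D3(BJ)/def2-SVP in gas phase, and every other level discussed here is a single point on those geometries. Two things are open. How high is the barrier to losing dinitrogen, and how far does that number differ from level to level? What energy separates the two sides at each level? What follows is electronic energy at B3LYP-D3(BJ)/def2-SVP in the gas phase wherever nothing else is named, with each barrier counted from the reactant at its lowest located minimum.

The first single point uses B3LYP/6-31G(d), and in electronic energy in the gas phase, the change from B3LYP-D3(BJ)/def2-SVP to B3LYP/6-31G(d)//B3LYP-D3(BJ)/def2-SVP moves the barrier, counted from the reactant at its lowest located minimum, by 0.2 kcal/mol, which counts as about the same. The second, B3LYP/def2-SVP, differs from the geometry's own level in the dispersion term alone, and in electronic energy in the gas phase, the change from B3LYP-D3(BJ)/def2-SVP to B3LYP/def2-SVP//B3LYP-D3(BJ)/def2-SVP moves the barrier, counted from the reactant at its lowest located minimum, by 0.2 kcal/mol, which counts as about the same. The third, B3LYP-D3(BJ)/def2-TZVP, differs from the geometry's own level in its basis set alone, and in electronic energy in the gas phase, the change from B3LYP-D3(BJ)/def2-SVP to B3LYP-D3(BJ)/def2-TZVP//B3LYP-D3(BJ)/def2-SVP moves the barrier, counted from the reactant at its lowest located minimum, by 1.0 kcal/mol, which counts as about the same. The fourth, M06-2X/def2-TZVP, has a different functional and a different basis set, and in electronic energy in the gas phase, the change from B3LYP-D3(BJ)/def2-SVP to M06-2X/def2-TZVP//B3LYP-D3(BJ)/def2-SVP raises the barrier, counted from the reactant at its lowest located minimum, by 1.9 kcal/mol.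

Turning to the barriers themselves, keeping the structures of the saddle point and of the minima on both sides as B3LYP-D3(BJ)/def2-SVP gave them, the barrier in electronic energy above the reactant at its lowest located minimum in the gas phase is 7.3 kcal/mol at B3LYP-D3(BJ)/def2-SVP, 7.1 kcal/mol at B3LYP/6-31G(d), 7.0 kcal/mol at B3LYP/def2-SVP, 6.3 kcal/mol at B3LYP-D3(BJ)/def2-TZVP and 9.2 kcal/mol at M06-2X/def2-TZVP.

The second question concerns the two sides of the step, `C[C@@]1(S(C)(=O)=O)C[C@H]2N=N[C@]1(C)N=N2` on one and `CC1=NN=CC[C@@]1(C)S(C)(=O)=O` with dinitrogen on the other. For the geometry's own level the calculation gives a reaction energy of -35.4 kcal/mol in electronic energy between the separate, relaxed molecules of the two sides at B3LYP-D3(BJ)/def2-SVP in the gas phase. The first single point gives a reaction energy of -39.8 kcal/mol in electronic energy between the separate, relaxed molecules of the two sides at B3LYP/6-31G(d)//B3LYP-D3(BJ)/def2-SVP in the gas phase, and the second gives a reaction energy of -41.1 kcal/mol in electronic energy between the separate, relaxed molecules of the two sides at B3LYP/def2-SVP//B3LYP-D3(BJ)/def2-SVP in the gas phase. The third gives a reaction energy of -41.2 kcal/mol in electronic energy between the separate, relaxed molecules of the two sides at B3LYP-D3(BJ)/def2-TZVP//B3LYP-D3(BJ)/def2-SVP in the gas phase, and the fourth gives a reaction energy of -41.0 kcal/mol in electronic energy between the separate, relaxed molecules of the two sides at M06-2X/def2-TZVP//B3LYP-D3(BJ)/def2-SVP in the gas phase.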